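`C=C/[CH:9]=[N+:4](\C)[CH2-:5].C[C:8]#[C:6]CO`

Two new carbon-carbon bonds have to be made here, C9-C8 and C5-C6, and the reaction as drawn is `C=C/[CH:9]=[N+:4](\C)[CH2-:5].C[C:8]#[C:6]CO>>C=C[C@H:9]1[N:4](C)[CH2:5][C:6](CO)=[C:8]1C`. As drawn, from left to right, this step is a 1,3-dipolar cycloaddition of an azomethine ylide to an alkyne.

I read the drawing through as someone who wants this ring. On the ylide, C9 carries the vinyl group, N4 carries the methyl group, and C5 is the methylene end. On the alkyne, C8 carries a methyl group and C6 carries the hydroxymethyl group. So C9 has to join the methyl-bearing alkyne carbon, and C5 has to join the carbon with the hydroxymethyl group. Nothing is drawn as breaking outright. C9-N4 drops to a single bond, and the triple bond C8-C6 ends up as a double bond. The hydroxyl group and the vinyl group take no part in the drawn changes.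

The product `C=C[C@@H:9]1[C:8](C)=[C:6](CO)[CH2:5][N:4]1C` has a five-membered ring with one nitrogen in it. That ring runs from C9 to N4, on to C5, C6 and C8, and back to C9. In it, C9 holds the vinyl group and a hydrogen, while the ring double bond lies between C6 and C8.

Anyone planning to make this ring wants to pin down where the top of the climb lies, how high it is, and how far the new bonds have come there. For the numbers that come next, unless something else is named, an energy here is an electronic energy at B3LYP-D3(BJ)/def2-SVP in the gas phase and a barrier is counted from the complex of the two partners. Also, by bond order is meant the Wiberg bond order in the IAO basis, by charge the IAO charge.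

Where on the path does the transition state lie? The transition state is reached at 30% of the stretch of the path in which the bonds change. The pairs of atoms to watch are C9 with C8 and C5 with C6. The point at 30% of the stretch of the path in which the bonds change has an electronic energy at B3LYP-D3(BJ)/def2-SVP in the gas phase of 5.3 kcal/mol above the complex of the two partners, with 2.58 Å for C9-C8 (bond order 0.17), 2.35 Å for C5-C6 (0.24).

How high is the barrier for this step? The climb comes out in the calculation as a 5.3 kcal/mol barrier at B3LYP-D3(BJ)/def2-SVP in the gas phase, in electronic energy, above the complex of the two partners. Beside it stands a 6.0 kcal/mol barrier at ωB97M-V/def2-TZVP//B3LYP-D3(BJ)/def2-SVP in the gas phase, in electronic energy, above the complex of the two partners.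

How far have the two forming bonds come at the transition state? Early or late is judged here by the bond orders: on average the two forming bonds have come 20% of their way at the transition state (early under 40%, late over 60%), which makes it early; the place on the way, in per cent of the stretch, is a second measure. Along the path the bonds change in one stage.

Now look again at C9-C8 and C5-C6. The point at 98% of the stretch of the path in which the bonds change has an electronic energy at B3LYP-D3(BJ)/def2-SVP in the gas phase of 47.6 kcal/mol below the complex of the two partners, with 1.63 Å for C9-C8 (bond order 0.92), 1.55 Å for C5-C6 (0.96). At 98% of that stretch the path is not yet at its end: the energy there lies 20.7 kcal/mol above the minimum at the product end of the path. In the calculation, the step as a whole comes to a -68.3 kcal/mol reaction energy at B3LYP-D3(BJ)/def2-SVP in the gas phase, in electronic energy, between the minima at the two ends of the path.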